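`N[CH2:1][CH:6](O)[CH:9]=O`

Four atoms make up the ring in which everything happens here: C1, H1, C9 and C6. In the starting material `N[CH2:1][CH:6](O)[CH:9]=O`, C1 is the methylene carbon that carries the amino group, C6 is the neighbouring carbon with the hydroxyl group, and C9 is the aldehyde carbon attached to C6. H1 is one of the hydrogens on C1. The whole change reads `N[CH2:1][CH:6](O)[CH:9]=O>>N/[CH:1]=[CH:6]\O.O=[CH2:9]`.

Going round the ring, the bookkeeping is simple. C1-H1 breaks. C9-H1 forms, which puts a second hydrogen on the aldehyde carbon. C6-C9 breaks, and the aldehyde carbon leaves as formaldehyde, `C=O`. C6-C1 rises to a double bond, and what remains is the enol-enamine `N/C=C\O`, with the amino group on one alkene carbon and the hydroxyl group on the other.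

The drawing leaves several things open. Does the hydrogen let go of one carbon as it takes hold of the other? Does the carbon-carbon bond give way in the same motion as the hydrogen shift, or on its own schedule? Where on the path does the top of the hill lie, and how high is it?

Two conventions are needed for that. For bonding, the charges are IAO charges and the bond orders are of Wiberg's kind, in the IAO basis. For energies, what follows is electronic energy at B3LYP-D3(BJ)/def2-SVP in the gas phase wherever nothing else is named, with each barrier counted from the minimum at the reactant end of the path.

Start at the reactant end and look at where H1 stands relative to its two carbons, and at the link from C6 to the aldehyde carbon: at 1% of the stretch of the path in which the bonds change the electronic energy at B3LYP-D3(BJ)/def2-SVP in the gas phase is 19.2 kcal/mol above the minimum at the reactant end of the path, with C9-H1 at 1.91 Å (bond order 0.05), C1-H1 at 1.13 Å (0.88), C6-C9 at 1.53 Å (0.95).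

The next thing to watch is the hydrogen itself, with one bond to give up and one to make. The calculation finds that along the path C1-H1 and C9-H1 change together. For the carbon-carbon bond that holds the formaldehyde unit in place, along the path C6-C9 lags behind C1-H1.

Where is the summit on this stretch? In the computed path the transition state lies at 30% of the stretch of the path in which the bonds change.

Now move past the summit and look again at the same three distances, asking which carbon holds H1 and what is left between C6 and C9: at 49% of the stretch of the path in which the bonds change the electronic energy at B3LYP-D3(BJ)/def2-SVP in the gas phase is 42.7 kcal/mol above the minimum at the reactant end of the path, with C9-H1 at 1.15 Å (bond order 0.86), C1-H1 at 2.07 Å (0.04), C6-C9 at 1.69 Å (0.70).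

That leaves the height of the hill. The path's own profile has a barrier in electronic energy above the minimum at the reactant end of the path at B3LYP-D3(BJ)/def2-SVP in the gas phase that comes to 49.7 kcal/mol. Recomputing the energy on the same geometries yields a barrier in electronic energy above the minimum at the reactant end of the path at ωB97M-V/def2-TZVP//B3LYP-D3(BJ)/def2-SVP in the gas phase that comes to 55.1 kcal/mol.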